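The structures of `CC(C)/[CH:1]=[S+:8]/[O-:9].c1coc([CH:4]=[CH2:7])c1>>CC(C)[C@H:1]1[S:8][O:9][CH2:7][C@H:4]1c1ccco1` show an isopropyl group on C1 and a furan ring on C4. C1 also carries one hydrogen and is doubly bonded to S8, which bears the formal positive charge; O9 is singly bonded to S8 and bears the formal negative charge. C4 is doubly bonded to C7, and C7 is a methylene end with two hydrogens. The furan ring is joined to C4 through its carbon next to the ring oxygen, so the double bond C4-C7 stands directly beside the ring. As drawn, from left to right, this step is a 1,3-dipolar cycloaddition of a sulfine (a thiocarbonyl oxide) to an alkene.

Two bonds form: C1-C4 joins the carbon that bears the isopropyl group to the carbon that bears the furan ring, and O9-C7 joins the oxygen to the methylene end. C1-S8 drops to a single bond, and C4-C7 drops to a single bond. S8-O9 is drawn as a single bond on both sides of the arrow. The chain of C1, S8, O9, C7 and C4 thus closes into a ring, drawn as `CC(C)[C@H]1SOC[C@H]1c1ccco1`, and this molecule carries no formal charges. As drawn, the furan ring and the isopropyl group come through unchanged, each still on its carbon, and the product holds all the atoms of both reactants.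

Charges are IAO charges and bond orders are Wiberg bond orders in the IAO basis. Energies are given in electronic energy at B3LYP-D3(BJ)/def2-SVP in the gas phase, unless something else is named, and a barrier is counted from the complex of the two partners. The atoms to look at are C1 with C4 and O9 with C7: at 4% of the stretch of the path in which the bonds change the electronic energy at B3LYP-D3(BJ)/def2-SVP in the gas phase is 5.7 kcal/mol above the complex of the two partners, with C1-C4 at 2.76 Å (bond order 0.05), O9-C7 at 2.52 Å (0.08). Where does the transition state lie? The transition state comes at 50% of the stretch of the path in which the bonds change. How high does it stand? The calculation gives a 15.8 kcal/mol barrier in electronic energy above the complex of the two partners at B3LYP-D3(BJ)/def2-SVP in the gas phase. A second level gives a 23.4 kcal/mol barrier in electronic energy above the complex of the two partners at ωB97M-V/def2-TZVP//B3LYP-D3(BJ)/def2-SVP in the gas phase. How far have the bond changes come at that point? Judged by how far the bond changes have come at the transition state, 39% on average (under 40% early, over 60% late), the transition state is early; the per cent of the stretch says where it lies on the way, which is another measure. The path has a single stage.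

C1-C4 and O9-C7 are the bonds to look at again: at 98% of the stretch of the path in which the bonds change the electronic energy at B3LYP-D3(BJ)/def2-SVP in the gas phase is 17.4 kcal/mol below the complex of the two partners, with C1-C4 at 1.76 Å (bond order 0.88), O9-C7 at 1.46 Å (0.94). At 98% of that stretch the path is not yet at its end: the energy there lies 10.7 kcal/mol above the minimum at the product end of the path. The step has a reaction energy in electronic energy between the minima at the two ends of the path at B3LYP-D3(BJ)/def2-SVP in the gas phase that comes to -28.1 kcal/mol. Oxidised sulfur needs a larger basis than def2-SVP. B3LYP-D3(BJ)/def2-SVP puts this step's reaction energy too low: on the same geometries ωB97M-V/def2-TZVP gives -24.6 kcal/mol.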